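Look at what sits around the reacting atoms in `c1c(Cl)c(OC[CH:3]=[CH2:4])[c:5]c(c1)-c1[nH]cnc1-c1ccncc1>>c1cc(-c2c([nH]cn2)-c2[c:5]3c(OC[CH:3][CH2:4]3)c(cc2)Cl)ccn1`. C5 is the ring carbon that carries the unpaired electron. One neighbour of C5 bears the imidazole ring, which in turn carries a pyridine ring. The other neighbour of C5 bears the ether oxygen, and the chlorine stands on the next carbon round from that oxygen. What is on the far side of the oxygen? A methylene group, then C3, which is double-bonded to the terminal carbon C4.

What happens here is a closure of a six-membered ring by an aryl radical onto an allyl group.

So which bonds change? C4-C5 forms. C4-C3 becomes single, and in the product as drawn the unpaired electron stands on C3.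

Now you have two questions to ask. How far apart are C4 and C5 at the saddle, and how far has the double bond stretched there? At the transition state the computation returns a C4-C5 length of 2.30 Å in the transition structure and C4-C3 at 1.34 Å at the saddle. Set that beside the other two pictures. The reactant has C4-C3 measuring 1.32 Å at the path's reactant end. In the product you find a C4-C5 distance of 1.51 Å at the end of the path and C4-C3 at 1.49 Å at the path's end.

How high is the climb? For the energies, numbers mean gas-phase free energy (298 K, 1 atm, Grimme's treatment of low modes), counted from the reactant-side minimum. The source of the geometries and energies is OrbMol v2, which is a neural network potential. This step has a barrier of 5.5 kcal/mol. The path started from one initial conformer.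

And where does the step finish? For the whole step you have a -36.8 kcal/mol reaction energy between the two end minima. The potential imitates ωB97M-V with def2-TZVPD.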